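`C[C:9]1(C)[CH:2]=[C:6](c2cc(F)cc(F)c2)[CH:8]=[CH:1][S:5]1>>C[C:9](C)=[CH:2]/[C:6](c1cc(F)cc(F)c1)=[CH:8]\[CH:1]=[S:5]`

`C[C:9]1(C)[CH:2]=[C:6](c2ccco2)[CH:8]=[CH:1][S:5]1>>C[C:9](C)=[CH:2]/[C:6](c1ccco1)=[CH:8]\[CH:1]=[S:5]`

Taken from left to right as drawn, the one reaction is a six-electron ring opening of a 2H-thiopyran, in which the bond from sulfur to the saturated ring carbon breaks, to an open-chain thiocarbonyl compound with a cis middle double bond and so is the other.

One change between the two structures: the group on C6. The top reaction carries 3,5-difluorophenyl there and is the 3,5-difluorophenyl member; the bottom one carries 2-furyl and is the 2-furyl member. Everything else in the drawings is common to both, and the rest of this note covers the two members at once.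

Left-hand side: a six-membered ring containing sulfur, running S5, C1, C8, C6, C2, C9 and closed by S5-C9. C9 is the saturated ring carbon and bears two methyl groups. Right-hand side: no such ring, but an open chain running C9, C2, C6, C8, C1, S5, with C9 at one end and the thiocarbonyl sulfur S5 at the other.

S5-C9 breaks, and S5 keeps C1 as its single neighbour. S5-C1 rises to a double bond, as do C9-C2 and C6-C8. C2-C6 drops to a single bond, as does C8-C1.

The changed group sits on C6 on each side, held by a single bond. That puts it directly on an atom whose bonds change: C6 is the shared atom of C2-C6 and C6-C8. Counted from the bond that breaks, C6 is two bonds from C9 and three from S5.

One definition serves both members: right-hand side less left-hand side, taken between the reactant and the product, each at its lowest located minimum; a difference of 1.0 kcal/mol or less is too close to call; above that, the lower reaction energy is the more negative or less positive one; only the medium changes; the reaction energies stay electronic and at B3LYP-D3(BJ)/def2-SVP; reactants and products keep their gas-phase structures, and the solvent model is applied to these in a single-point calculation.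

The 3,5-difluorophenyl member's reaction energy in the gas phase amounts to 13.2 kcal/mol, the 2-furyl member's to 11.6 kcal/mol; the two differ by 1.6 kcal/mol, with the 2-furyl member the lower.

In a conductor-like polarizable continuum model of toluene, 12.5 kcal/mol is computed as the reaction energy of the 3,5-difluorophenyl member, 10.7 kcal/mol as that of the 2-furyl member, so that the 2-furyl member lies 1.8 kcal/mol lower.

On paper, the 2-furyl member's reaction forwards and the 3,5-difluorophenyl member's backwards add up to an exchange, whose energy is the 2-furyl member's reaction energy less the 3,5-difluorophenyl member's.

The shifts from the gas phase to the conductor-like model of toluene are -0.7 kcal/mol (the 3,5-difluorophenyl member) and -0.9 kcal/mol (the 2-furyl member): the difference goes from -1.6 kcal/mol to -1.8 kcal/mol, a change of 0.2 kcal/mol.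

For 222 pairs from 205 reactions of the class, a pair's difference changes by a median of 0.3 kcal/mol, against 0.7 kcal/mol for a reaction energy alone, both as sizes; in eight pairs out of ten the change is 0.6 kcal/mol or less; 181 pairs can be ranked in the gas phase, and in the conductor-like model of toluene the ranking is unchanged in 177, reversed in none and lost, as too close, in 4; that count includes this pair.

On a further pair from this class, the difference in the gas phase is kept as the estimate in the conductor-like model of toluene, with 0.6 kcal/mol either way covering eight cases out of ten; of the 181 ranked pairs the ranking survives in 177; the 0.3 kcal/mol of a difference compares with 0.7 kcal/mol for a reaction energy on its own: at least double; the accuracy of the continuum model is not what these counts test.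

Carried over unchanged, this pair's difference would be off by 0.2 kcal/mol, within the 0.6 kcal/mol allowed; in the gas phase as in the conductor-like model of toluene, the lower reaction energy belongs to the 2-furyl member.

How often such an estimate holds was counted on some computed cases of the class; for further cases it may hold less often.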